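On seeing `[H]/N=[CH:2]/CC(C)/[C:4](C)=[N:6]/[H]>>[H]/N=[C:2]1/CC(C)[C:4]1(C)[NH2:6]`, the forecaster thought at once of a hydrogen-transfer cyclization between two imine groups. Let us read the board together for a moment. One end of the chain is an aldimine, with H2 sitting on C2. The other end is a ketimine, with a methyl group on C4 and N6 as its nitrogen. Between C2 and C4 lie a methylene group and a carbon bearing a methyl group. In this one step C2-H2 breaks, N6-H2 forms, C4-C2 closes a ring of four carbons, and C4-N6 drops to a single bond. The imine at C2 stays in place, now outside the ring, and C4 comes to carry an amino group.

Now let us follow the forecaster's thinking. The forecaster judged this a difficult step. It reasoned that the hydrogen would have to cross a small ring made of C2, H2, N6 and C4. That geometry should force poor orbital alignment on the migrating hydrogen. The forecaster thought the short tether should keep C2 and C4 from sitting comfortably near bonding distance. The forecaster inferred that exchanging double-bond stabilization for a small ring and an amine would make the reaction uphill. A reaction like that should have a late transition state. The forming carbon-carbon distance should already approach bonding range. The nitrogen-hydrogen distance should be only moderately stretched beyond its final value. The forecaster expected the barrier to carry all of these costs and to be very high.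

Let us walk along the path with the calculation. We begin with the bond that breaks. The reactant end of the path has C2-H2 at 1.11 Å at the reactant end of the path, and the transition state has C2-H2 at 1.68 Å at the transition state. This saddle point carries a single imaginary frequency of 2185i cm-1. C2-H2 makes up 56% of the stretching of the three forming and breaking bonds in the imaginary mode, while N6-H2 makes up 44% of the stretching of the three forming and breaking bonds in the imaginary mode. C4-C2 makes up 0% of the stretching of the three forming and breaking bonds in the imaginary mode.

Next we look at the ring closure. The optimised structure has C4-C2 at 2.17 Å at the transition state. The forecast of 2.05 Å for C4-C2 came out 0.12 Å too short, which counts as a hit. The product end of the path has C4-C2 at 1.55 Å at the product end of the path.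

Now we turn to the nitrogen and the hydrogen arriving on it. The transition state has N6-H2 at 1.33 Å at the transition state. The forecast of 1.35 Å for N6-H2 came out 0.02 Å too long, which counts as a hit. The product end of the path brings N6-H2 at 1.02 Å at the product end of the path.

Lengths alone leave us wanting a second measure on the board. Bond orders are Wiberg bond orders in the IAO basis and charges are IAO charges, at B3LYP-D3(BJ)/def2-SVP. The migrating hydrogen carries a charge of 0.10 e on H2 at the reactant end of the path and then a charge of 0.31 e on H2 at the transition state. On the nitrogen we find a charge of -0.44 e on N6 at the reactant end of the path and then a charge of -0.60 e on N6 at the transition state. For the two forming bonds, the computed structure has a bond order of 0.25 for C4-C2 and a bond order of 0.32 for N6-H2. Beside them stand a bond order of 0.18 for C2-H2 and a bond order of 1.19 for C4-N6. C4-C2 has covered 27% of the way to its product bond order, N6-H2 has covered 35% of the way to its product bond order, and C2-H2 has covered 80% of the way to its product bond order. The three forming and breaking bonds have made 47% of their change in bond order on average, and we note a synchronicity of 0.66 at the transition state. Along the path the bonds change in one stage. On the look of this saddle point, the blind forecast that the transition state would be late does not hold: this is a central transition state.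

That leaves the energy, the last thing we write on the board. Energies are given in electronic energy at ωB97M-V/def2-TZVP//B3LYP-D3(BJ)/def2-SVP in the gas phase, unless something else is named, and a barrier is counted from the minimum at the reactant end of the path. Between the two ends, the calculation has a 4.7 kcal/mol reaction energy in electronic energy between the minima at the two ends of the path at ωB97M-V/def2-TZVP//B3LYP-D3(BJ)/def2-SVP in the gas phase. For the climb itself we read a barrier of 94.2 kcal/mol in electronic energy above the minimum at the reactant end of the path at ωB97M-V/def2-TZVP//B3LYP-D3(BJ)/def2-SVP in the gas phase. The blind forecast of 55.0 kcal/mol for the barrier in electronic energy above the minimum at the reactant end of the path at ωB97M-V/def2-TZVP//B3LYP-D3(BJ)/def2-SVP in the gas phase came out 39.2 kcal/mol too low.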